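What share of its way has the breaking bond come at the saddle point of the step `CC(C)(C)O[C@@H:1]1[C:9](C)=[CH:7][O:2]1>>CC(C)(C)O/[CH:1]=[C:9](\C)[CH:7]=[O:2]`, and where does that stand among the steps of its class?

The bonds to be made and broken are these: O2-C1 breaks, O2-C7 and C9-C1 each rise to a double bond, and C7-C9 drops to a single bond. The step drawn here, read from left to right, is a four-electron ring opening of a 2H-oxete.

The reactant, `CC1=CO[C@@H]1OC(C)(C)C`, is built on a four-membered ring of three carbons and one oxygen. The product, `C/C(C=O)=C\OC(C)(C)C`, is an open chain of the same atoms, and one molecule goes over into one molecule.

Around the ring of the reactant the atoms run C1, C9, C7, O2 and back to C1. C9 and C7 carry the drawn double bond of the ring. O2 is singly bonded to C7 and to C1. C1 is the saturated ring carbon and the one stereocentre drawn. It bears one hydrogen and a tert-butoxy group, attached through the oxygen of that group, and it therefore carries two oxygens: O2 in the ring and the ether oxygen outside it. C9 bears a methyl group and has no hydrogen. C7 bears one hydrogen and no other group. O2 bears nothing beyond its two ring bonds. The reacting atoms thus carry two groups, the tert-butoxy group on C1 and the methyl group on the neighbouring C9.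

In the product each of these groups stands on the atom that bore it in the reactant: the tert-butoxy group and one hydrogen on C1, the methyl group on C9, one hydrogen on C7. C1 and C9 now carry the drawn carbon-carbon double bond, and C1 is a stereocentre no longer. C7 and O2 make up an aldehyde group, joined to C9 through the single bond C7-C9. The product is drawn as one double-bond isomer, with the tert-butoxy group at one end of that double bond and the methyl and aldehyde groups at the other.

At B3LYP-D3(BJ)/def2-SVP in the gas phase: electronic energies, counted from the minimum at the reactant end of the path; a bond's progress is the share made of its change in Wiberg bond order between the path's two ends. The step has a barrier of 11.3 kcal/mol and a reaction energy of -30.4 kcal/mol. The saddle point has O2-C1 at 1.98 Å (bond order 0.44). The breaking bond has come 52% of its way at the saddle point; the 209 steps of its class computed alike show a median of 48%, eight of ten between 45% and 57%: this step lies inside that span. Cut in two at their median reaction energy, -27.6 kcal/mol, these steps part so: the more downhill half has its saddle points at a median of 48%, the other half at 50%: 2 points apart, the more downhill half the less far along, but step by step the tie is weak (a correlation of +0.23 between reaction energy and progress; under +0.50): in this class the two halves do not part clearly; this step is of the more downhill half. Its class beside two others computed alike, in the order of their median reaction energies; each gives that median and the median of how far the bonds have come at the saddle points: a 1,3-dipolar cycloaddition of an azomethine imine to an alkyne, 57 steps: -58.7 kcal/mol, 24%; this step's class, 209 steps: -27.6 kcal/mol, 48%; a [2+2] cycloreversion of a beta-lactam to an alkene and an isocyanate, 34 steps: +13.8 kcal/mol, 66%. Within 9 points of the median of this step's class: there lie eight of ten or more of its steps, and so much a next step of the class has to allow for.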